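`[CH:4]#[N+:1][S-:6].CC(C)N(C)[C:8]#[N:9]`

Both reactions use the same partner, `CC(C)N(C)[C:8]#[N:9]`, and the part of it that reacts is the carbon-nitrogen triple bond between C8 and N9. The other molecule in both is a chain of three atoms, carbon C4, nitrogen N1 and sulfur S6, with a formal positive charge on N1 and a formal negative charge on S6. The hydrogen member, as drawn, runs `[CH:4]#[N+:1][S-:6].CC(C)N(C)[C:8]#[N:9]>>CC(C)N(C)[c:8]1[s:6][n:1][cH:4][n:9]1`. Two bonds form in both reactions: C4-N9 and S6-C8. Each end of the chain takes one end of the partner's triple bond. The product of the hydrogen member, `CC(C)N(C)c1ncns1`, holds a five-membered ring.

What differs? The hydrogen on C4 in `[CH:4]#[N+:1][S-:6]` gives way to a trifluoromethyl group in `FC(F)(F)[C:4]#[N+:1][S-:6]`. The change sits directly on a reacting atom: C4 is one end of the new bond C4-N9. S6, the other end of the chain, is two bonds away from C4 and carries nothing new. How high is the barrier in each member? Which new bond has come further at each transition state? Where does each reaction end?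

Energies come next: unless something else is named, an energy here is an electronic energy at ωB97M-V/def2-TZVP on geometries from B3LYP-D3(BJ)/def2-SVP in the gas phase, and a barrier is counted from the separated molecules. For the change on C4, going from the hydrogen member to the trifluoromethyl member lowers the barrier in electronic energy above the separated molecules at ωB97M-V/def2-TZVP//B3LYP-D3(BJ)/def2-SVP in the gas phase by 5.2 kcal/mol, from 6.5 kcal/mol to 1.3 kcal/mol.

That settles the height. What do the two transition states look like? The bonds are the place to look, and bond orders are Wiberg bond orders in the IAO basis, at B3LYP-D3(BJ)/def2-SVP. The group stands on C4. The bond to ask about next is C4-N9, then S6-C8. Is C4-N9 the further of the two new bonds in the hydrogen member, and does the trifluoromethyl group on its carbon alter that? At the transition state of the hydrogen member, C4-N9 is further along than S6-C8. C4-N9 is further along than S6-C8 at the transition state of the trifluoromethyl member.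

How far has each reaction gone along its path at that point, bond by bond? The transition state is early in both members, and the two members are about the same in the mean share of their change in bond order that the two forming bonds have made, the share of its change in bond order that C4-N9 has made and the share of its change in bond order that S6-C8 has made, all at the transition state.

How evenly do C4-N9 and S6-C8 change in each member? The synchronicity at the transition state of the hydrogen member, 0.54, is larger than that at the transition state of the trifluoromethyl member, 0.45.

The remaining question concerns the end of the step, with the product set against the separate reactants. The reaction energy in electronic energy between the separate, relaxed molecules of the two sides at ωB97M-V/def2-TZVP//B3LYP-D3(BJ)/def2-SVP in the gas phase for the hydrogen member, -66.7 kcal/mol, is higher than that for the trifluoromethyl member, -75.4 kcal/mol.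

The same two transition states can also be read at the geometry's own level of theory. The barrier in electronic energy above the separated molecules at B3LYP-D3(BJ)/def2-SVP in the gas phase for the hydrogen member, 2.0 kcal/mol, is higher than that for the trifluoromethyl member, -2.6 kcal/mol.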